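At the reactant end of the path stand two partners. In `C[C:3]#[C:2][CH2:6][B:1]1OCCO1`, B1 is bonded to C6 and to two oxygen atoms of a ring; C6 is bonded to C2, and C2 is joined by a triple bond to C3, which carries a methyl group. In `COC[CH:9]=[O:7]`, C9 is joined by a double bond to O7 and carries a hydrogen and a methoxymethyl group. The reaction as drawn is `C[C:3]#[C:2][CH2:6][B:1]1OCCO1.COC[CH:9]=[O:7]>>COC[C@H:9]([C:3](C)=[C:2]=[CH2:6])[O:7][B:1]1OCCO1`. As drawn, from left to right, this step is a propargylboration of an aldehyde, in which the far end of the triple bond takes the carbonyl carbon over a ring of six. Two bonds form, C3-C9 and B1-O7, and one breaks, C6-B1. In the drawn product, C3-C2 is a double bond, C2-C6 rises to a double bond and O7-C9 drops to a single bond, so C3, C2 and C6 make up an allene. B1 has three bonds on both sides of the reaction, with O7 in the place of C6. C9 goes from three neighbours to four, and C3 goes from two neighbours to three. The reacting atoms B1, C6, C2, C3, C9 and O7 form a ring of six atoms at the transition state.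

The setting, unless another is named: electronic energy, B3LYP-D3(BJ)/def2-SVP, the gas phase, with a barrier measured from the complex of the two partners. Bond orders are Wiberg bond orders in the IAO basis. The three bonds to watch are C3-C9, B1-O7 and C6-B1. 2% into the stretch of the path in which the bonds change, the electronic energy at B3LYP-D3(BJ)/def2-SVP in the gas phase stands at 3.4 kcal/mol above the complex of the two partners; C3-C9 is 2.99 Å long (bond order 0.02), B1-O7 is 2.18 Å long (0.18), C6-B1 is 1.59 Å long (0.92).

Where does the transition state lie? The transition state lies at 59% of the stretch of the path in which the bonds change. What are the lengths of C3-C9, B1-O7 and C6-B1 at that place? 59% into the stretch of the path in which the bonds change, the electronic energy at B3LYP-D3(BJ)/def2-SVP in the gas phase stands at 11.1 kcal/mol above the complex of the two partners; C3-C9 is 2.18 Å long (bond order 0.32), B1-O7 is 1.52 Å long (0.73), C6-B1 is 1.74 Å long (0.66). How high is the barrier? The calculation arrives at a barrier that comes to 11.1 kcal/mol above the complex of the two partners, in electronic energy at B3LYP-D3(BJ)/def2-SVP in the gas phase. Beside it stands a barrier that comes to 13.6 kcal/mol above the complex of the two partners, in electronic energy at ωB97M-V/def2-TZVP//B3LYP-D3(BJ)/def2-SVP in the gas phase.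

How far have the changing bonds come at the transition state? The three forming and breaking bonds have made 42% of their change in bond order at the transition state, on average: by that measure (under 40% early, over 60% late) it is central; where it lies on the way, in per cent of the stretch, is another measure. How does B1-O7 stand there against the other two bonds? B1-O7 is further along than C3-C9 at the transition state; at the transition state, B1-O7 is further along than C6-B1. Do the bonds change together or one after the other? Along the path C3-C9 lags behind B1-O7, and along the path B1-O7 changes before C6-B1. Along the path the bonds change in one stage.

Beyond the saddle point, the atoms to look at are C6 and B1, bonded in `C[C:3]#[C:2][CH2:6][B:1]1OCCO1`. 98% into the stretch of the path in which the bonds change, the electronic energy at B3LYP-D3(BJ)/def2-SVP in the gas phase stands at 17.3 kcal/mol below the complex of the two partners; C3-C9 is 1.55 Å long (bond order 0.93), B1-O7 is 1.36 Å long (1.09), C6-B1 is 2.41 Å long (0.10). At 98% of that stretch the path is not yet at its end: the energy there lies 15.4 kcal/mol above the minimum at the product end of the path. The step has a reaction energy that comes to -32.7 kcal/mol between the minima at the two ends of the path, in electronic energy at B3LYP-D3(BJ)/def2-SVP in the gas phase.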